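Start with the drawing, `C[N-:8][N+:1]#[C:7]C(F)(F)F.CS[C:3]#[CH:2]>>CS[c:3]1[c:7](C(F)(F)F)[n:1][n:8](C)[cH:2]1`: a trifluoromethyl group sits on C7, a methyl group sits on N8, and N1 between them carries no group of its own. One reactant, `C[N-:8][N+:1]#[C:7]C(F)(F)F`, is a nitrile imine, a chain of three atoms running from C7 through N1 to N8. It has a triple bond drawn between C7 and N1, a formal plus charge on N1 and a formal minus charge on N8. The other reactant, `[CH:2]#[C:3]SC`, is a terminal alkyne. C3 carries the methylthio group through its sulfur, and C2 carries a single hydrogen.

The chain has two ends, C7 and N8, and the alkyne offers two carbons, C3 and C2. The product, `CS[c:3]1[cH:2][n:8](C)[n:1][c:7]1C(F)(F)F`, shows how they pair up: the carbon with the trifluoromethyl group is joined to the carbon with the sulfur group, and the nitrogen with the methyl group is joined to the carbon with the hydrogen. That makes C7-C3 and N8-C2 the two new bonds. At the saddle point the reacting atoms form a ring of five atoms: C7, N1, N8, C2 and C3.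

The product is a pyrazole, a ring of five atoms as drawn. Going round it, we meet N8 with its methyl group, bare N1, C7 with the trifluoromethyl group, C3 with the methylthio group and C2 with its hydrogen. Neither triple bond remains in the drawn product, the formal charges are gone, and every atom of both reactants is still there. How high is the barrier to this step?

Each number in a solvent rests on single points at the gas-phase geometries, in electronic energy at B3LYP-D3(BJ)/def2-SVP, and is set against the gas phase; the barrier is counted from the complex of the two partners; up to 0.5 kcal/mol counts as about the same. The calculation gives this step a barrier of 8.3 kcal/mol in the gas phase. For acetonitrile, the conductor-like model raises the barrier by 0.7 kcal/mol; SMD raises it by 0.4 kcal/mol: the second counts as about the same as in the gas phase. For toluene, the conductor-like model raises the barrier by 0.4 kcal/mol; SMD lowers it by 0.1 kcal/mol: both count as about the same as in the gas phase. Acetonitrile and toluene leave the barrier about where the other does, 0.3 kcal/mol apart, both in the conductor-like model. Charges are IAO charges. The labelled atoms are C7, N1 and N8 of the chain and C3 and C2 of the alkyne; C7-C3 and N8-C2 form, and N1-N8, C7-N1 and C3-C2 drop in bond order. Signs aside, the labelled atoms bear 0.16 e less charge at the transition state than at the reactant end of the path. In every 100 steps computed alike whose labelled atoms bear over 0.10 e less charge, signs aside, at the transition state, acetonitrile in the conductor-like model lowers the barrier in 31, raises it in 32 and leaves it about the same in 37: this step belongs to the 32 with the higher barrier; in SMD acetonitrile leaves this step's barrier about the same.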